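The step as drawn, with its reacting atoms labelled, is `c1n[cH:9][n:4][n:7][cH:8]1.CN(C)C(=O)[C:2]#[CH:6]>>CN(C)C(=O)[c:2]1[cH:9]nc[cH:8][cH:6]1.[N:7]#[N:4]`. A hydrogen sits on each of C8, C9 and C6, and the dimethylamide group sits on C2.

The step drawn here, read from left to right, is a Diels-Alder reaction of a triazine or pyridazine with an alkyne in which dinitrogen leaves in the same kinetic step. From the saddle point the path followed at this level leads down to the aromatic ring and dinitrogen and passes the bicyclic adduct's geometry without stopping at a minimum.

What are the two molecules on the left? `c1[cH:8][n:7][n:4][cH:9]n1` is a triazine, a six-membered ring of three nitrogens and three carbons. In that ring C9 stands between N4 and the unlabelled nitrogen, and C8 stands between N7 and the unlabelled carbon. `[CH:6]#[C:2]C(=O)N(C)C` is the alkyne, with its triple bond between C2 and C6.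

What stands on the right? `CN(C)C(=O)[c:2]1[cH:6][cH:8]cn[cH:9]1` is a pyridine, a six-membered ring of five carbons and one nitrogen. Round this ring the atoms run C2, C9, the unlabelled nitrogen, the unlabelled carbon, C8, C6. `[N:7]#[N:4]` is dinitrogen, N7 and N4 joined by a triple bond.

Which bonds are new and which are gone? C8-C6 forms and C9-C2 forms, each joining an alkyne carbon to a triazine carbon. C8-N7 breaks and N4-C9 breaks, and these two losses free N7 and N4 from the ring.

The comparison is of electronic energies in the gas phase; one set of geometries, optimised at B3LYP-D3(BJ)/def2-SVP, serves both levels; by reaction energy is meant the difference between the separate, relaxed molecules of the two sides. At M06-2X/def2-TZVP this step's reaction energy is -101.9 kcal/mol; at ωB97M-V/def2-TZVP it is -102.7 kcal/mol: the reaction energy shifts by -0.8 kcal/mol. Over 156 counted steps of this class, the same change of level shifts the reaction energy by -1.3 kcal/mol in the median, by -2.0 kcal/mol to -0.8 kcal/mol in eight of ten; among those counted, this step lies at the upper end of that span. With a further step of this class in hand, take 1.3 kcal/mol off its reaction energy at M06-2X/def2-TZVP to estimate the one at ωB97M-V/def2-TZVP, give or take 0.7 kcal/mol (how far that span reaches from its median); that margin is on the change of level alone. For this step the rule yields -101.9 kcal/mol less 1.3 kcal/mol, that is -103.2 kcal/mol; the calculation at ωB97M-V/def2-TZVP has -102.7 kcal/mol, 0.5 kcal/mol away, inside the margin.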